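`CC(C)(C)/[CH:5]=[CH:4]/[CH+][C:9](C(F)(F)F)=[CH2:6]`

You have three bonds to watch, C6-C5, C6-C9 and C4-C5, in this reaction: `CC(C)(C)/[CH:5]=[CH:4]/[CH+][C:9](C(F)(F)F)=[CH2:6]>>CC(C)(C)[C@H:5]1[CH2:6][C+:9](C(F)(F)F)C=[CH:4]1`. The step drawn here, read from left to right, is a 4 pi electrocyclic ring closure of a pentadienyl cation. Which of the three is made? C6-C5 forms, and it is the one new bond of the step. And the other two? C6-C9 drops to a single bond, and C4-C5 drops to a single bond. No bond breaks here.

What is the reactant, then? It is an open chain of five carbon atoms with a formal positive charge. Walk along it from one end. C5 is a CH carbon that bears a tert-butyl group, and a double bond joins it to C4, also a CH carbon. C4 is bonded to an unlabelled CH carbon, and that carbon holds the formal positive charge. Next along the chain stands C9, which bears a trifluoromethyl group and no hydrogen. A double bond joins C9 to C6, the methylene end of the chain. As drawn, the tert-butyl group and the cationic carbon lie trans across the C4-C5 double bond. Where are the substituents, then? The tert-butyl group stands on one end of the chain, the trifluoromethyl group on the atom beside the other end, and the cationic carbon carries neither.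

What is new in the product? The product is `CC(C)(C)[C@@H:5]1[CH:4]=C[C+:9](C(F)(F)F)[CH2:6]1`, a ring of five carbon atoms closed by the C6-C5 bond. C5 is now a ring CH carbon with its tert-butyl group and a defined configuration, and C6 is a ring methylene. The formal positive charge stands on C9, which keeps its trifluoromethyl group, and a double bond joins C4 to the formerly cationic carbon.

Both barriers are electronic energies in the gas phase, counted from the reactant at its lowest located minimum, on geometries from B3LYP-D3(BJ)/def2-SVP. Between B3LYP/def2-SVP and B3LYP-D3(BJ)/def2-SVP this step's barrier moves by -2.7 kcal/mol: from 18.4 kcal/mol to 15.7 kcal/mol. Of its class 188 steps are computed alike: for them that move has a median of -1.3 kcal/mol, and eight of ten lie between -2.4 kcal/mol and -0.2 kcal/mol: this step lies under the lower end of that span. In eight of ten or more of these steps the class's median, added to the barrier at B3LYP/def2-SVP, gave the barrier at B3LYP-D3(BJ)/def2-SVP to within 1.1 kcal/mol: on a next step of the class computed alike allow for that much. This step's own sum, 17.1 kcal/mol, misses its barrier at B3LYP-D3(BJ)/def2-SVP by 1.4 kcal/mol: more than the allowance; with nothing added the two barriers lie 2.7 kcal/mol apart; this step is one of the 188 steps counted.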